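The bonds to be made and broken are read from the two sides of the reaction: `COC(=O)[CH:9]=[N+:5]=[N-:3].C[C:2](C)=[N:6]C(F)(F)F>>COC(=O)[C@@H:9]1[N:5]=[N:3][N:6](C(F)(F)F)[C:2]1(C)C`. As drawn, from left to right, this step is a 1,3-dipolar cycloaddition of a diazo compound to an imine. C9-C2 and N3-N6 are the two new bonds of the product side, each joining an atom of one molecule to an atom of the other. C9-N5 drops to a single bond, and C2-N6 drops to a single bond. No pair of atoms bonded on the left comes apart altogether; what is lost in these two pairs is the double bond. On the left, the diazo compound `COC(=O)[CH:9]=[N+:5]=[N-:3]` has the chain C9, N5, N3, with a formal positive charge on N5 and a formal negative charge on N3. C9 carries one hydrogen and a methyl ester group, attached through the carbonyl carbon. In the imine `C[C:2](C)=[N:6]C(F)(F)F`, C2 carries two methyl groups and N6 carries a trifluoromethyl group. On the right stands one neutral molecule, `COC(=O)[C@@H:9]1[N:5]=[N:3][N:6](C(F)(F)F)[C:2]1(C)C`, built on a ring of five atoms, three of them nitrogen and two of them carbon, in the sequence C9, N5, N3, N6, C2. A double bond joins N5 and N3 in this ring, and neither atom bears a formal charge. N6 is now bonded to three atoms: N3, C2 and the carbon of its trifluoromethyl group. C9 is a stereocentre, drawn with one configuration.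

All energies are electronic energies in the gas phase; one set of geometries, optimised at B3LYP-D3(BJ)/def2-SVP, serves both levels; by reaction energy is meant the difference between the separate, relaxed molecules of the two sides. The reaction energy of this step is -11.8 kcal/mol at M06-2X/def2-TZVP, -15.8 kcal/mol at ωB97M-V/def2-TZVP: a shift of -4.0 kcal/mol. Among the 68 steps counted for this class, the shift has a median of -3.7 kcal/mol, eight of ten from -4.2 kcal/mol to -2.9 kcal/mol; this step is among those counted and lies inside that span. Given a further step of the class, its reaction energy at M06-2X/def2-TZVP less 3.7 kcal/mol stands for the one at ωB97M-V/def2-TZVP, give or take 0.8 kcal/mol, that span's farthest reach from its median; the margin is on the shift between the two levels alone, not on how accurate either level is. For this step the rule yields -11.8 kcal/mol less 3.7 kcal/mol, that is -15.5 kcal/mol, where ωB97M-V/def2-TZVP gives -15.8 kcal/mol, a gap of 0.3 kcal/mol, inside the margin.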